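At the reactant end of the path, before any bond has started to change, the step holds two partners, and the reaction as drawn is `[CH2:5]=[NH+:1][CH2-:8].Fc1cc(F)cc([C:7]#[CH:2])c1>>Fc1cc(F)cc([C:7]2=[CH:2][CH2:5][NH:1][CH2:8]2)c1`. The step drawn here, read from left to right, is a 1,3-dipolar cycloaddition of an azomethine ylide to an alkyne.

The ylide is `[CH2:5]=[NH+:1][CH2-:8]`, a chain of three heavy atoms: C5, N1 and C8. As drawn, C5-N1 is a double bond and N1-C8 a single bond. N1 carries the formal positive charge and one hydrogen, C8 carries the formal negative charge, and the molecule as a whole is neutral. C5 and C8 are both methylene ends, with two hydrogens each. The chain therefore bears nothing but hydrogen on its three atoms.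

The alkyne is `Fc1cc(F)cc([C:7]#[CH:2])c1`, with its triple bond between C2 and C7. C2 is the terminal carbon and carries one hydrogen. C7 carries a phenyl ring with two fluorine atoms, each meta to the ring carbon joined to C7. Both fluorine atoms belong to that ring, and neither stands on a reacting atom.

Two bonds form. C5-C2 joins one methylene end to the alkyne carbon that bears the hydrogen, and C8-C7 joins the other methylene end to the alkyne carbon that bears the phenyl ring. C5-N1 drops to a single bond. C2-C7, triple in the alkyne, is drawn double in the product. N1-C8 is drawn single on both sides. No bond is drawn as breaking outright.

The product `Fc1cc(F)cc([C:7]2=[CH:2][CH2:5][NH:1][CH2:8]2)c1` carries no formal charges. Its new ring runs through C7, C2, C5, N1 and C8, five atoms in all, and C2-C7 is the one double bond in that ring. C7 still bears the difluorinated phenyl ring, C2 and N1 still bear one hydrogen each, and C5 and C8 are methylene groups on either side of the nitrogen.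

In the calculation, the reacting atoms at the saddle point form a ring of five atoms.

A bond's progress is the share made of its change in Wiberg bond order from end to end of the path; the energies, electronic, in the gas phase, at B3LYP-D3(BJ)/def2-SVP, count from the complex of the two partners. 1.7 kcal/mol up to the saddle point, -79.5 kcal/mol from end to end of the path. The saddle point has C5-C2 at 2.45 Å (bond order 0.22) and C8-C7 at 2.66 Å (bond order 0.14). At the saddle point the two forming bonds have come 15% of their way on the mean; its class, 131 steps computed alike, has a median of 20%, with eight of ten from 15% to 23%: this step lies at the lower edge of that span, within a point of its end. These steps split at their median reaction energy, -67.7 kcal/mol: the more downhill half has its saddle points at a median of 19%, the other half at 22%: in this class the bonds have come less far at the saddle points of the more downhill steps; this step is of the more downhill half. Beside two other classes computed alike, from the most downhill on, each with its median reaction energy and the median of how far the bonds have come at its saddle points: this step's own class, 131 steps: -67.7 kcal/mol, 20%; 79 steps of the kind a gas-phase addition of the O-H bond of a single water or alcohol molecule across a carbonyl oxide: -31.0 kcal/mol, 27%; 56 steps of the kind a 1,2-shift of silicon from carbon to oxygen in an acylsilane: +31.7 kcal/mol, 53%. On a next step of this step's class allow for 5 points to either side of the class's median: eight of ten or more of its steps lie within that; less far the more downhill that next step is.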